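In `[CH:1]#[N+:8][NH-:3].COc1ccc(N(C)[C:5]#[N:4])cc1>>COc1ccc(N(C)[c:5]2[nH:3][n:8][cH:1][n:4]2)cc1`, the bonds that have to form are C1-N4 and N3-C5, and no pair of atoms bonded on the left stands apart on the right. The step drawn here, read from left to right, is a 1,3-dipolar cycloaddition of a nitrile imine to a cyano group. Partner A is `[CH:1]#[N+:8][NH-:3]`, which bears C1, N3 and N8, and partner B is `COc1ccc(N(C)[C:5]#[N:4])cc1`, which bears N4 and C5. C1 carries one hydrogen, N3 carries one hydrogen, and N8 links these two atoms. C5 is the carbon of the cyano group and N4 is its terminal nitrogen. C5 is also joined to a nitrogen that bears a methyl group and a benzene ring, and that ring has a methoxy group opposite the nitrogen. C1-N4 and N3-C5 tie the two ends of partner A to the two atoms of the cyano group, so a ring of five atoms closes, with N8 as its fifth member. C1-N8 and N4-C5 are drawn as triple bonds on the left and stand as ring bonds on the right.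

Several matters stay open. Do the new bonds form in one event, or does an intermediate lie on the way? How far has each come at the saddle point, and what has happened to the bonds already present? Which partner gives electrons, and what does the reorganisation cost?

The saddle point carries a single imaginary frequency of 388i cm-1, and along the path the bonds change in one stage. Its optimised structure has C1-N4 at 2.01 Å and N3-C5 at 2.50 Å at the transition state. These two bonds end as C1-N4 at 1.36 Å at the product end of the path and N3-C5 at 1.36 Å. For the electronic picture, the charges are IAO charges and the bond orders are of Wiberg's kind, in the IAO basis, at B3LYP-D3(BJ)/def2-SVP. The forming bonds appear as C1-N4 with a bond order of 0.34 at the transition state and N3-C5 with a bond order of 0.13. In terms of progress, C1-N4 has covered 26% of the way to its product bond order, and N3-C5 has covered 11% of the way to its product bond order. As for the sequence, along the path C1-N4 changes before N3-C5. On average the two forming bonds stand at 18% of their change in bond order at the transition state, and the saddle point is early. The bonds already present stand as C1-N8 with a bond order of 2.01 at the transition state, N4-C5 with a bond order of 2.51 and N8-N3 with a bond order of 1.47.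

Charge moves between the partners in a matching pair of amounts: partner B has given up 0.08 e of charge at the transition state, and partner A has taken up 0.08 e of charge at the transition state.

Now the energies, and how high the climb is. Here the level is ωB97M-V/def2-TZVP//B3LYP-D3(BJ)/def2-SVP in the gas phase, energies are told in electronic energy and a barrier is measured from the complex of the two partners, save where something else is named. The calculation gives a barrier of 16.0 kcal/mol above the complex of the two partners, in electronic energy at ωB97M-V/def2-TZVP//B3LYP-D3(BJ)/def2-SVP in the gas phase. What does it take to bend each partner into shape? In the calculation, the electronic distortion energy of partner A at B3LYP-D3(BJ)/def2-SVP in the gas phase, 16.0 kcal/mol, is larger than that of partner B, 2.7 kcal/mol. And where does the step end? The computed path closes with a reaction energy that comes to -81.1 kcal/mol between the minima at the two ends of the path, in electronic energy at ωB97M-V/def2-TZVP//B3LYP-D3(BJ)/def2-SVP in the gas phase.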